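The bonds to account for in `C[C@@H:9](c1cccc(C#N)c1)[c:7]1[n:1][o:8][c:3](=O)[o:4]1>>C[C@@H:9](c1cccc(C#N)c1)[N:1]=[C:7]=[O:4].O=[C:3]=[O:8]` are C9-N1, which has to form, and C9-C7, N1-O8 and C3-O4, which have to break.

The step drawn here, read from left to right, is a loss of carbon dioxide from a dioxazolone to an isocyanate (the Lossen type).

The left side is a single molecule, the dioxazolone `C[C@@H:9](c1cccc(C#N)c1)[c:7]1[n:1][o:8][c:3](=O)[o:4]1`. Its five-membered ring runs C7, N1, O8, C3, O4 and closes back on C7, and C3 carries a carbonyl oxygen outside the ring. C7 carries the one carbon substituent on the ring, attached through C9. C9 is a stereocentre with a methyl group, a hydrogen and a benzene ring, and that benzene ring has a cyano group meta to C9.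

The right side is two molecules, and the step needs no second reactant. One product is the isocyanate `C[C@H:9]([N:1]=[C:7]=[O:4])c1cccc(C#N)c1`, in which C9 is attached to N1, N1 is doubly bonded to C7, and C7 is doubly bonded to O4. The other is carbon dioxide, `O=[C:3]=[O:8]`, made up of C3, O8 and the carbonyl oxygen.

Cutting the ring at N1-O8 and at C3-O4 leaves two fragments, one with N1, C7 and O4, the other with O8 and C3. In the first fragment, C7-O4 rises to a double bond. In the second, O8-C3 rises to a double bond. C7 and N1 are neighbours in the ring, and C9 leaves C7 and passes to N1. In the labelled drawing, C9 has the same stereo mark on both sides, with N1 standing in the place of C7.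

By reaction energy is meant the difference between the separate, relaxed molecules of the two sides; only the level of the energy changes: the geometries are those of B3LYP-D3(BJ)/def2-SVP; the energies are electronic, in the gas phase.

This step's reaction energy is -40.6 kcal/mol at B3LYP-D3(BJ)/def2-SVP and -44.7 kcal/mol at B3LYP-D3(BJ)/def2-TZVP; the shift is -4.1 kcal/mol.

Within the class, over 256 counted steps, the shift has its median at -3.9 kcal/mol; -4.5 kcal/mol to -3.5 kcal/mol holds eight of ten; among those counted, this step lies inside that span.

On a further step of the class, the estimate of the reaction energy at B3LYP-D3(BJ)/def2-TZVP is the value at B3LYP-D3(BJ)/def2-SVP less 3.9 kcal/mol, allowing 0.6 kcal/mol, that span's farthest reach from its median; what the margin covers is the shift's spread among the counted steps, not the error of either level.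

For this step the rule yields -40.6 kcal/mol less 3.9 kcal/mol, that is -44.5 kcal/mol; at B3LYP-D3(BJ)/def2-TZVP the calculation gives -44.7 kcal/mol, a gap of 0.2 kcal/mol, inside the margin.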